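`CC(=O)OC[C:9]#[N+:4][N-:2][CH:8]=[CH2:1]`

The bonds to be made and broken, with C9-C1 as the one to be made, are read from the drawn reaction: `CC(=O)OC[C:9]#[N+:4][N-:2][CH:8]=[CH2:1]>>CC(=O)OC[C:9]1=[N:4][N:2]=[CH:8][CH2:1]1`. As drawn, from left to right, this step is a 1,5-electrocyclisation of an N-vinyl nitrile imine. The left side is an open chain that carries two formal charges, plus on N4 and minus on N2. C9-N4 is drawn there as a triple bond, and the vinyl group on N2 has C8 as its inner carbon, with one hydrogen, and C1 as its methylene end. At the other end of the chain, C9 bears an acetoxymethyl group, an acetate ester joined through its oxygen to a methylene carbon. The right side is a five-membered ring with two adjacent nitrogens and no formal charge on any atom. The new bond C9-C1 joins the two ends of the chain, carbon to carbon, and closes that ring. C8-C1 drops to a single bond, and N2-C8 rises to a double bond. C9-N4 stands as a double bond on this side. No bond drawn on the left is gone from the right side; the changes besides C9-C1 are changes of drawn order. Everything here is at B3LYP-D3(BJ)/def2-SVP in the gas phase, the geometries and harmonic frequencies too; in this class one molecule becomes another; each reaction energy is the difference between the reactant and the product, each at its lowest located minimum: what the product side has, less what the reactant side has; each species counts as an ideal gas at 1 atm, 298.15 K. For this step the calculation gives a reaction energy of -37.6 kcal/mol in electronic energy and of -35.3 kcal/mol in free energy: its correction is +2.3 kcal/mol. The entropy term alone comes to +1.8 kcal/mol: as many molecules leave as entered, and what changes is mostly vibration; the remaining +0.5 kcal/mol of the correction comes from zero-point energy and thermal enthalpy. Taking every class together, over 14,077 computed steps in which one molecule becomes another, none larger than 26 non-hydrogen atoms, the median correction is 0.0 kcal/mol, four in five from -1.7 kcal/mol to +2.8 kcal/mol; so a step of no known class is estimated by its electronic reaction energy unchanged, with 2.8 kcal/mol as the margin. Narrowed to this class (133 counted steps) the median correction is +3.5 kcal/mol and four in five fall between +2.4 kcal/mol and +4.0 kcal/mol; this step lies under that range. To estimate the reaction energy in free energy of a further step of this class, add 3.5 kcal/mol to its electronic reaction energy and allow 1.1 kcal/mol, as far as that range reaches from the median; the margins told here describe the correction's spread, not the reaction energy's accuracy. On this step the coarser rule adds nothing: -37.6 kcal/mol against -35.3 kcal/mol computed, 2.3 kcal/mol apart, inside the coarser rule's margin of 2.8 kcal/mol. The class's rule on this step: -37.6 kcal/mol plus 3.5 kcal/mol gives -34.1 kcal/mol, 1.2 kcal/mol from the computed -35.3 kcal/mol, outside the class's margin of 1.1 kcal/mol; on this step the class's rule is the closer of the two. With the geometries unchanged, a better level, ωB97M-V/def2-TZVP, gives this step an electronic reaction energy of -49.5 kcal/mol.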